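Start with the groups on the reacting atoms, and keep the drawing in front of you: `C=C/[CH:4]=[N+:9](\C)[CH2-:5].CO[CH:6]=[CH2:1]>>C=C[C@@H:4]1[N:9](C)[CH2:5][C@H:6](OC)[CH2:1]1`. As drawn, from left to right, this step is a 1,3-dipolar cycloaddition of an azomethine ylide to an alkene. What is the dipole on the left? It is the three-atom chain C4, N9, C5. C4 carries a vinyl group and one hydrogen, N9 carries a methyl group and the formal positive charge, and C5 is a methylene end with the formal negative charge. And the alkene? You are looking at methyl vinyl ether: C6 bears the methoxy group and one hydrogen, and C1 is a methylene end. Now turn to the right-hand side, where you find one molecule, a pyrrolidine. Which bonds are new there? Two bonds form, C4-C1 and C5-C6, and they close a five-membered ring of C4, C1, C6, C5 and N9. Which bonds are gone? No bond breaks as drawn; C4-N9 drops to a single bond, and C1-C6 drops to a single bond. What has become of the charges? The product carries no formal charge on N9 or C5. C4 and C6 are drawn in the product with a fixed configuration.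

One set of geometries, optimised at B3LYP-D3(BJ)/def2-SVP, serves both levels; the energies are electronic, in the gas phase; reaction energies are differences between the separate, relaxed molecules of the two sides. For this step the calculation gives a reaction energy of -49.9 kcal/mol at B3LYP/def2-SVP and of -56.1 kcal/mol at B3LYP-D3(BJ)/def2-SVP: a shift of -6.2 kcal/mol. Within the class, over 449 counted steps, shifts run from -9.3 kcal/mol to -6.5 kcal/mol in eight cases of ten, with a median of -8.0 kcal/mol; this step, one of those counted, lies over that span. As to a further step of the class, its reaction energy at B3LYP/def2-SVP less 8.0 kcal/mol stands for the one at B3LYP-D3(BJ)/def2-SVP, usually to within 1.5 kcal/mol, as far as that span reaches from the median; that margin is on the change of level alone. Applied to this step, the rule turns -49.9 kcal/mol into -57.9 kcal/mol (less 8.0 kcal/mol); at B3LYP-D3(BJ)/def2-SVP the calculation gives -56.1 kcal/mol; the two values lie 1.8 kcal/mol apart, outside the margin.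

How often such an estimate holds was counted on some computed cases of the class; for further cases it may hold less often.

B3LYP-D3(BJ)/def2-SVP puts this step's reaction energy too high: on the same geometries ωB97M-V/def2-TZVP gives -65.8 kcal/mol.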